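`C[C@@:7](O)([CH2:2][CH:5]=[CH2:8])[CH:4]=[CH2:1]`

Start with the ring of atoms in which the bonds change: at the saddle point six atoms, C1, C4, C7, C2, C5 and C8, form it, in the shape of a boat, and you find each of them in the reaction as drawn, `C[C@@:7](O)([CH2:2][CH:5]=[CH2:8])[CH:4]=[CH2:1]>>C/[C:7](O)=[CH:4]/[CH2:1][CH2:8][CH:5]=[CH2:2]`.

The step drawn here, read from left to right, is a Cope rearrangement.

What is the molecule on the left? It is a tertiary alcohol, an open chain, and C7 is the carbon that carries the hydroxyl group. Four groups sit on C7: that hydroxyl group, a methyl group, the vinyl group made of C4 and C1, and the allyl group made of C2, C5 and C8.

Now read along the chain of the reacting atoms: C1, C4, C7, C2, C5, C8. Where are the double bonds? You find one at each end of this chain, C4-C1 on one side and C8-C5 on the other. Between them lies the single bond C2-C7. The two ends of the chain, C1 and C8, are methylene groups.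

Which bonds change? C8-C1 forms, a new bond between those two methylene ends. C2-C7 breaks. That is one bond made and one bond cut, and the four remaining changes are changes of order. C5-C2 rises to a double bond, and C7-C4 rises to a double bond. C8-C5 drops to a single bond, and C4-C1 drops to a single bond.

And the molecule on the right? It is an enol, again an open chain. C7 is now a carbon of a double bond, joined to C4, and it carries the hydroxyl group and the methyl group. From C4 the chain runs on through the two methylene groups C1 and C8 to C5, and it ends in the vinyl group made of C5 and C2.

What does this step bear at its reacting atoms? All the substituents stand on C7. The other five reacting atoms carry hydrogen alone: two each on C1, C2 and C8, one each on C4 and C5. The hydroxyl group and the methyl group stay on C7 from end to end.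

A bond's progress is the share made of its change in Wiberg bond order from end to end of the path; the energies, electronic, in the gas phase, at B3LYP-D3(BJ)/def2-SVP, count from the minimum at the reactant end of the path.

37.7 kcal/mol up to the saddle point, -4.3 kcal/mol from end to end of the path.

The saddle point in numbers: C8-C1 2.40 Å (bond order 0.30) and C2-C7 2.29 Å (bond order 0.34).

On the mean the two forming and breaking bonds have come 47% of their way at the saddle point; the 509 steps of its class computed alike show a median of 49%, eight of ten between 47% and 53%: this step lies at the lower edge of that span, within a point of its end.

Cut in two at their median reaction energy, -2.0 kcal/mol, these steps part so: the half with the lower reaction energies has its saddle points at a median of 48%, the other half at 50%: in this class the bonds have come less far at the saddle points of the steps with the lower reaction energies; this step is of the half with the lower reaction energies.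

The 87 classes computed alike, cut in three by their median reaction energies: in the most downhill third (-107.9 kcal/mol to -31.5 kcal/mol) the classes' saddle points lie at a median of 27%, in the middle third at 39%, in the third at the uphill end (-9.5 kcal/mol to +39.7 kcal/mol) at 51%; this step's class, at -2.0 kcal/mol, is of the last third; for related steps textbooks know this direction, the more downhill the earlier the saddle point, as the Hammond postulate.

Within 4 points of the median of this step's class: there lie eight of ten or more of its steps, and so much a next step of the class has to allow for; less far the lower that next step's reaction energy. For steps of this kind the more reliable ωB97M-V/def2-TZVP puts the barrier about 7 kcal/mol higher than B3LYP-D3(BJ)/def2-SVP does, which would make it about 45 kcal/mol for this step.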